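In `F[C:6]1=[CH:5][CH2:9][CH:1]=[CH:10][CH2:4]1>>F[c:6]1[cH:5][cH:9][cH:1][cH:10][cH:4]1.[H][H]`, the bond to make is H9-H4, and the bonds to break are H9-C9 and C4-H4. As drawn, from left to right, this step is a loss of dihydrogen from a cyclohexa-1,4-diene to an arene. The left side is one molecule, a six-membered carbon ring. Its double bonds are C5-C6 and C10-C1, and C9 and C4 are the two ring carbons that carry two hydrogens each. C9 stands between C5 and C1, and C4 stands between C6 and C10, across the ring from C9. Fluorine is on C6, the ring neighbour of C4, while C5 and C1, the neighbours of C9, carry one hydrogen each. The right side holds two molecules: fluorobenzene, where C9 and C4 carry one hydrogen each, and dihydrogen, made of H9 from C9 and H4 from C4. Only the level of the energy changes: the geometries are those of B3LYP-D3(BJ)/def2-SVP; a reaction energy is the difference between the separate, relaxed molecules of the two sides; the energies are electronic, in the gas phase. This step's reaction energy reads -0.3 kcal/mol at B3LYP-D3(BJ)/def2-SVP and 2.4 kcal/mol at ωB97M-V/def2-TZVP, a shift of +2.7 kcal/mol; the two levels give the reaction energy opposite signs. In this class, with 117 steps counted, the shift has a median of +2.7 kcal/mol, eight of ten from +2.3 kcal/mol to +3.5 kcal/mol; this step, one of those counted, lies inside that span. As to a further step of the class, the reaction energy at ωB97M-V/def2-TZVP is estimated as the one at B3LYP-D3(BJ)/def2-SVP plus 2.7 kcal/mol; the margin is 0.8 kcal/mol (how far the span above reaches from its median); that margin is on the change of level alone. On this step -0.3 kcal/mol plus 2.7 kcal/mol gives 2.4 kcal/mol, which is the value computed at ωB97M-V/def2-TZVP to the tenth.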